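Look at what the forecaster saw, class: `[C@@]1([C@@H]([C@H]2C(=O)C[C@H]2S1(=O)=O)[C:1]([O-:6])=O)(C)Cn1nnc(N)c1.c1([CH2:8][Br:3])ccc(cc1)F>>c1cc(ccc1[CH2:8][O:6][C:1](=O)[C@@H]1[C@@H]2[C@H](S(=O)([C@@]1(C)Cn1cc(N)nn1)=O)CC2=O)F.[Br-:3]`. What happens here is a halide displacement at carbon by a carboxylate.

The forecaster thought of O6 attacking C8 from the back while bromide left. What do you see in the drawing yourself? The substrate carries its carboxylate on a five-membered ring that holds a sulfone and shares an edge with a four-membered ketone ring. The fluorobenzyl bromide has its bromine on the methylene carbon C8, and that carbon also bears the fluorinated benzene ring. As drawn, O6-C8 forms and C8-Br3 breaks.

What would drive the step? The forecaster reasoned that the concentrated charge on the carboxylate would be poorly stabilised. The forecaster concluded that the step should release energy clearly. What would help the attack? The forecaster argued that the benzylic position should lower the barrier. It reasoned that the ring would conjugate with the carbon p orbital as C8 went planar. The para fluorine should have little net effect. And what would hinder it? The forecaster expected the nearby sulfone and ketone to make the carboxylate a weaker nucleophile. It also expected the contacts around the carboxylate in the reactants to be partly given up as charge left the oxygen. It judged that both effects would raise the barrier slightly. How would the transition state look? The forecaster pictured it as early and fairly loose. It expected C8-Br3 to be stretched and expected O6-C8 to remain long. From all this it guessed a value for the barrier and one for each length.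

So much for the drawing; what does the calculation say? Behind coordinates and energies stands OrbMol v2 (a neural network potential). The measure is gas-phase free energy (298 K and 1 atm, Grimme's treatment of low modes), from the two partners' complex, unless said otherwise. How high is the climb? You arrive at a barrier that comes to 16.8 kcal/mol. The blind guess of 12.0 kcal/mol for the barrier turned out 4.8 kcal/mol too low. The path was followed from one starting conformer.

Next, the shape of the saddle point. GFN2-xTB supplied both the charges and the Wiberg bond orders. The three atoms O6, C8 and Br3 give O6-C8-Br3 at 167° in the transition structure. And the two partners? The substrate has given up charge at the transition state, and the fluorobenzyl bromide has taken up charge at the transition state.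

Now the bond being made. Around the oxygen you find an O6-C8 bond order of 0.30 at the saddle and a C1-O6 bond order of 1.40. For the length, you can set O6-C8 at 1.45 Å at the path's product end beside O6-C8 of length 2.01 Å at the saddle point. The guess of 2.03 Å for O6-C8 turned out 0.02 Å too long.

That leaves the bond being lost. The calculation assigns a C8-Br3 bond order of 0.47. You can set C8-Br3 at 1.98 Å at the reactant end beside a C8-Br3 distance of 2.52 Å at the saddle point. The forecast of 2.32 Å for C8-Br3 lay 0.20 Å too short. The potential mimics ωB97M-V in def2-TZVPD.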